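Of the new carbon-nitrogen bonds in this ring closure, which is the shorter at the transition state?

The reaction as drawn is `c1(Cc2nc3c(n2CCC[C:1]#[CH:4])nc(nc3N)F)cc(ccc1OC)OC.C1CC(CCC1)[N:3]=[N+:6]=[N-:2]>>c1cc(OC)c(Cc2nc3c(N)nc(F)nc3n2CCC[c:1]2[n:3]([n:6][n:2][cH:4]2)C2CCCCC2)cc1OC`.

The reaction is a cycloaddition of an azide to a terminal alkyne that gives the 1,5-triazole.

Which bonds have to form? In the drawing, C4-N2 forms and C1-N3 forms. The product holds a five-membered ring.

What sits on the reacting atoms? C4 is the terminal alkyne carbon and bears one hydrogen. C1 bears a chain of three methylene groups, and the fused ring system with its amino group, its fluorine and its dimethoxybenzyl group stands at the other end of that chain. N3 bears the cyclohexyl ring, N2 is the terminal azide nitrogen with no substituent, and N6 sits between them. In the product ring, the substituted carbon C1 is bonded to the substituted nitrogen N3.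

Which bonds of the reactants are involved besides? The drawing points to C4-C1, N3-N6 and N6-N2, all of them between reacting atoms. How much bonding do they keep at the transition state, and how do the new bonds compare there? The source of both geometries and energies is OrbMol v2, which is a neural network potential. The potential approximates ωB97M-V with def2-TZVPD. Energies and geometries both include a correction from a small network taught on like steps at the potential's target DFT level.

Now the transition state itself. Here, the charges and the Wiberg bond orders are from GFN2-xTB. On the lengths, C4-N2 in the transition structure, 2.14 Å, and C1-N3, 2.14 Å, are about the same.

What do the bond orders say of the new bonds? The saddle point has C4-N2 with a bond order of 0.28 in the transition structure and C1-N3 with a bond order of 0.24.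

And the bonds of the reactants? The same structure has C4-C1 with a bond order of 2.58 at the saddle point, N3-N6 with a bond order of 1.48 and N6-N2 with a bond order of 2.05.

Which partner gives electrons to the other? The substrate has given up electron density at the transition state, and the cyclohexyl azide has taken up electron density at the saddle point.

What is the barrier? For the energies, counting starts at the two partners' complex, in gas-phase electronic energy.

This step has a 22.1 kcal/mol barrier. A single conformer and arrangement of the partners was followed, and a lower one is not ruled out.

What does the finished ring look like? The product has a C4-N2 length of 1.36 Å at the path's end and a C1-N3 distance of 1.35 Å at the path's product end.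

Where does the step stand in energy? It carries a -72.6 kcal/mol reaction energy, from one end of the path to the other.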